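How high is the barrier of this one step: `[CH:9](CN(C([C@@]1(NC(=O)OC(C)(C)C)CCc2c(cccc2)C1)=O)c1c(C)cc(c[c:6]1)N(CC)CC)=[CH2:1]>>[CH2:1][C@@H:9]1CN(c2c(C)cc(N(CC)CC)c[c:6]12)C([C@]1(NC(=O)OC(C)(C)C)Cc2c(cccc2)CC1)=O`?

Which bonds have to change? One bond forms, C9-C6, and no bond breaks as drawn. C1-C9 is the double bond of the allyl group in the reactant, and it falls to a single bond in the product. The change drawn is a closure of a five-membered ring by an aryl radical at an allyl group.

Which groups stand on the reacting atoms? In the reactant, C6 is the radical carbon of the aromatic ring, and its neighbour in that ring bears the amide nitrogen. The methyl and diethylamino groups each stand two ring atoms from C6. The amide nitrogen carries the allyl group, whose methylene group is bonded to C9. C9 bears one hydrogen, and C1 is the terminal carbon with two hydrogens. In the product, C1 is a radical methylene carbon on C9, outside the new ring.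

How far apart are the reacting atoms at the saddle point, and how far has the double bond changed there? The computed structure shows a C9-C6 length of 2.32 Å at the saddle and C1-C9 at 1.34 Å in the transition state. For comparison, the reactant has C1-C9 at 1.32 Å at the path's start. The product has a C1-C9 separation of 1.48 Å at the end of the path and C9-C6 at 1.52 Å in the path's last minimum.

What does this step cost? For the energies, values are gas-phase free energy (Grimme's treatment of low modes, at 298 K and 1 atm), measured from the path's first minimum. The origin of both energies and geometries is a neural network potential named OrbMol v2. The calculation gives this step a 3.9 kcal/mol barrier. The path was traced from one starting conformer.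

Where does the step finish? It comes out with a -33.6 kcal/mol reaction energy, between the path's two minima. The potential aims to copy ωB97M-V with def2-TZVPD.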